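Notes to self on one shift around a five-membered ring. The forecaster could see the structures, the bonds that change, the level and the medium. It could not see any number from the calculation, so the first part of these notes is reasoning from the drawing alone.

The step as drawn: `C[C@@:9]1([CH:2]=O)[CH:1]=[CH:4][CH:3]=[C:5]1c1ccco1>>C[C:9]1=[C:5](c2ccco2)[CH:3]=[CH:4][C@H:1]1[CH:2]=O`.

Read the left side first. The ring holds C9, C1, C4, C3 and C5, and the drawn double bonds are C1-C4 and C3-C5. C9 is the quaternary ring carbon: it carries a methyl group and the formyl group, whose carbon is C2. Its two ring neighbours are C1 and C5. C5 carries the furan ring, and C1 bears one hydrogen. On the right side, C2 is bonded to C1, and C1 is now the saturated ring carbon. So C2-C9 breaks and C2-C1 forms in the same step. C9-C5 rises to a double bond and C4-C3 rises to a double bond. C1-C4 drops to a single bond and C3-C5 drops to a single bond. The furan ring and the methyl group are drawn alike on both sides.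

The step drawn here, read from left to right, is a [1,5]-sigmatropic shift of an acyl group around a cyclopentadiene ring.

The forecaster reasoned that an acyl group should be a good migrating group. It reasoned that the carbonyl pi system could accept electron density from the ring during the shift, and that this should put the barrier well below what a plain alkyl group would need. The forecaster pictured a three-centre transition state with C2 bridging C9 and C1 through two partial bonds. It expected the geometric constraint of the ring to keep those two bonds nearly equal, with C2-C9 slightly shorter than C2-C1. The forecaster concluded that the transition state would be central. It guessed one figure for the barrier and one for each partial bond.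

Now to the calculation, beginning with the geometry of the saddle point. The optimised structure has C2-C1 measuring 1.84 Å at the transition state. The forecast of 2.20 Å for C2-C1 proved 0.36 Å too long. The product has C2-C1 measuring 1.53 Å at the product end of the path.

On the other side of C2, the reactant has C2-C9 measuring 1.54 Å at the reactant end of the path. The saddle point then has C2-C9 measuring 1.84 Å at the transition state. The forecast of 2.15 Å for C2-C9 proved 0.31 Å too long.

For the climb itself, energies are given in electronic energy at ωB97M-V/def2-TZVP//B3LYP-D3(BJ)/def2-SVP in the gas phase and a barrier is counted from the reactant at its lowest located minimum, unless something else is named. The medium comes up briefly. The barrier, counted from the reactant at its lowest located minimum, moves by 0.5 kcal/mol on the way from the gas phase into the SMD (solvation model based on density) continuum model of acetonitrile, at B3LYP-D3(BJ)/def2-SVP, in electronic energy: the two values count as about the same. The same question for the other solvent: the barrier, counted from the reactant at its lowest located minimum, moves by 0.5 kcal/mol on the way from the gas phase into the SMD (solvation model based on density) continuum model of toluene, at B3LYP-D3(BJ)/def2-SVP, in electronic energy: the two values count as about the same. Now the barrier across the methods. With the saddle point and the minima on both sides kept as optimised at B3LYP-D3(BJ)/def2-SVP, the barrier in electronic energy above the reactant at its lowest located minimum in the gas phase comes to 15.9 kcal/mol at B3LYP-D3(BJ)/def2-SVP, 15.8 kcal/mol at M06-2X/6-311+G(d,p), 15.4 kcal/mol at M06-2X/6-31G(d), 17.0 kcal/mol at ωB97X-D/6-311+G(d,p) and 17.0 kcal/mol at ωB97M-V/def2-TZVP. The blind forecast of 24.0 kcal/mol for the barrier in electronic energy above the reactant at its lowest located minimum at ωB97M-V/def2-TZVP//B3LYP-D3(BJ)/def2-SVP in the gas phase proved 7.0 kcal/mol too high. Between the two ends of the step stands a reaction energy that comes to 0.7 kcal/mol between the reactant and the product, each at its lowest located minimum, in electronic energy at ωB97M-V/def2-TZVP//B3LYP-D3(BJ)/def2-SVP in the gas phase.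

Last comes the look of the saddle point, and here by bond order is meant the Wiberg bond order in the IAO basis, by charge the IAO charge, at B3LYP-D3(BJ)/def2-SVP. The two bonds at C2 show C2-C1 with a bond order of 0.47 at the transition state and C2-C9 with a bond order of 0.46. On the ring, the calculation places C9-C5 with a bond order of 1.23 and C4-C3 with a bond order of 1.47. Next to these come C1-C4 with a bond order of 1.29 and C3-C5 with a bond order of 1.35. C2-C1 has covered 48% of the way to its product bond order, and C2-C9 has covered 52% of the way to its product bond order. On average the two forming and breaking bonds stand at 50% of their change in bond order. The path runs in one stage, with a synchronicity of 0.97 at the transition state. The blind forecast that the transition state would be central holds: the transition state is central.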